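By label, the bonds to make and break in `[CH:7]#[N+:6][O-:5].FC(F)(F)Oc1ccc([C:8]#[N:2])cc1>>FC(F)(F)Oc1ccc(-[c:8]2[o:5][n:6][cH:7][n:2]2)cc1` are quickly read: C7-N2 forms, O5-C8 forms, and no bond breaks outright. The step drawn here, read from left to right, is a 1,3-dipolar cycloaddition of a nitrile oxide to a nitrile.

The nitrile oxide is `[CH:7]#[N+:6][O-:5]`, a chain of three heavy atoms: C7, N6 and O5. C7 carries one hydrogen and is triple-bonded to N6. N6 bears the formal positive charge, while O5 bears the formal negative charge and is bonded to N6 alone. The partner is `[N:2]#[C:8]c1ccc(OC(F)(F)F)cc1`, a benzene ring with two groups set opposite each other. One is the cyano group, with C8 triple-bonded to N2; C8 is also bonded to a carbon of the benzene ring, and N2 is bonded to C8 alone. The other is a trifluoromethoxy group, and none of its bonds stands among those that change.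

The new bonds pair the ends of the two molecules crosswise: C7, the carbon with the hydrogen, joins the nitrile nitrogen N2, and O5 joins the nitrile carbon C8. Three bonds already present stay as links between the same atoms. C7-N6 and N2-C8 are drawn as triple bonds in the reactants, and each is a bond of the new ring in the product. N6-O5 also becomes a ring bond.

The product `FC(F)(F)Oc1ccc(-[c:8]2[n:2][cH:7][n:6][o:5]2)cc1` holds a new five-membered oxadiazole ring made of O5, N6, C7, N2 and C8. C7 keeps its hydrogen, C8 bears the benzene ring, and no formal charge remains.

On geometries from B3LYP-D3(BJ)/def2-SVP throughout: electronic energies in the gas phase, with barriers from the separated molecules. -4.0 kcal/mol: by so much this step's barrier moves from B3LYP/def2-SVP, 15.8 kcal/mol, to B3LYP-D3(BJ)/def2-SVP, 11.8 kcal/mol. Of its class 56 steps are computed alike: for them that move has a median of -4.9 kcal/mol, and eight of ten lie between -5.7 kcal/mol and -4.2 kcal/mol: this step lies over the upper end of that span. A next step of this class computed alike: its barrier at B3LYP/def2-SVP plus the class's median, give or take 0.8 kcal/mol, is what to expect at B3LYP-D3(BJ)/def2-SVP: it held in eight of ten or more of these steps. On this step itself 15.8 kcal/mol with the median added gives 10.9 kcal/mol, 0.9 kcal/mol from the 11.8 kcal/mol at B3LYP-D3(BJ)/def2-SVP: outside that allowance; taken as it is, the barrier at B3LYP/def2-SVP misses that at B3LYP-D3(BJ)/def2-SVP by 4.0 kcal/mol; this step is one of the 56 steps counted.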